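`O=[C:6]=[C:4](F)F.Fc1cc(F)cc(C[C:1]#[CH:8])c1`

Bonds to make: C4-C8 and C6-C1, in `O=[C:6]=[C:4](F)F.Fc1cc(F)cc(C[C:1]#[CH:8])c1>>O=[C:6]1[C:4](F)(F)[CH:8]=[C:1]1Cc1cc(F)cc(F)c1`. Nothing breaks outright: C4-C6 drops to a single bond, and C1-C8 goes from triple to double as drawn. As drawn, from left to right, this step is a [2+2] cycloaddition of a ketene with an alkyne to a cyclobutenone. Partner A is `O=[C:6]=[C:4](F)F`, which bears C4 and C6, and partner B is `[CH:8]#[C:1]Cc1cc(F)cc(F)c1`, which bears C1 and C8.

Now the substituents, reading off the drawing. C4 carries two fluorines and C6 carries the oxygen. C8 carries one hydrogen, and C1 carries a methylene group leading to an aryl ring with two fluorines of its own. The drawn product has a four-membered ring with a carbonyl group in it. Things to settle: do the two new bonds build at one pace, or does one run ahead? Which partner hands over electrons? What does each partner pay to bend into shape? How high is the climb, and where does it end?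

Start at the saddle point, with the geometry. The optimised structure has C4-C8 at 2.75 Å and C6-C1 at 1.91 Å at the transition state. For scale, compare C4-C8 at 1.52 Å at the product end of the path and C6-C1 at 1.50 Å.

Next, progress along each bond. Note for later: the bond orders are of Wiberg's kind, in the IAO basis and the charges are IAO charges, at B3LYP-D3(BJ)/def2-SVP. C6-C1 stands at 36% of its change in bond order at the transition state, while C4-C8 stands at 10% of its change in bond order. The two old bonds show a bond order of 1.46 for C4-C6 and a bond order of 2.44 for C1-C8. On average the two forming bonds stand at 23% of their change in bond order, and this is an early transition state. Along the path C6-C1 changes before C4-C8. The path runs in two stages through a single transition state, with no minimum between them. What is moving at the saddle point? The structure has a single imaginary frequency of 324i cm-1, and of the stretching of the two forming bonds in the imaginary mode, C6-C1 makes up 98%.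

Which way does charge go? In the calculation, partner B has given up 0.22 e of charge at the transition state. The frontier orbitals give a second view of the same pair: the gap from the HOMO of partner B to the LUMO of partner A at B3LYP-D3(BJ)/def2-SVP, 4.3 eV, is smaller than the gap from the HOMO of partner A to the LUMO of partner B at B3LYP-D3(BJ)/def2-SVP, 5.8 eV.

Only now the energies. Energies are given in electronic energy at ωB97X-D/def2-SVP//B3LYP-D3(BJ)/def2-SVP in the gas phase and a barrier is counted from the complex of the two partners, unless something else is named. The climb comes out as a barrier of 12.6 kcal/mol at ωB97X-D/def2-SVP//B3LYP-D3(BJ)/def2-SVP in the gas phase, in electronic energy, above the complex of the two partners. Next, the bill for bending each partner, set against the attraction between them: the 15.9 kcal/mol of electronic energy to distort partner A, the 4.1 kcal/mol of electronic energy to distort partner B and the electronic interaction energy of -17.3 kcal/mol between them add up to the barrier of 2.7 kcal/mol in electronic energy above the separated molecules at B3LYP-D3(BJ)/def2-SVP in the gas phase. And where does the step end? The calculation gives a -73.0 kcal/mol reaction energy at ωB97X-D/def2-SVP//B3LYP-D3(BJ)/def2-SVP in the gas phase, in electronic energy, between the minima at the two ends of the path.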